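`Clc1ccc([CH:6]=[N+:5]=[N-:1])cc1.CS[C:3]#[C:4]C`

Two bonds have to be made, C6-C4 and N1-C3, and the reaction as drawn is `Clc1ccc([CH:6]=[N+:5]=[N-:1])cc1.CS[C:3]#[C:4]C>>CS[C:3]1=[C:4](C)[C@H:6](c2ccc(Cl)cc2)[N:5]=[N:1]1`. As drawn, from left to right, this step is a 1,3-dipolar cycloaddition of a diazo compound to an alkyne.

I start on the left with `[N-:1]=[N+:5]=[CH:6]c1ccc(Cl)cc1`. C6 carries one hydrogen and a para-chlorophenyl ring. C6 is double-bonded to N5, and N5 is double-bonded to N1. N5 carries the plus charge and N1 the minus charge. So the chain has two ends, C6 and N1.

Now the other partner, `C[C:4]#[C:3]SC`. C3 and C4 are joined by a triple bond. C3 bears the methylthio group and C4 bears the methyl group. These are the two ends of the triple bond.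

Next I read the right side, `CS[C:3]1=[C:4](C)[C@H:6](c2ccc(Cl)cc2)[N:5]=[N:1]1`. C4 is joined to C6 and C3 is joined to N1. I commit to that mapping. The ring runs C3, C4, C6, N5, N1 and back to C3, so it holds five atoms. C3 and C4 stay joined, now by a double bond. N5 and N1 are joined by a double bond in the ring. C6-N5 drops to a single bond. C6 now has four single bonds: to hydrogen, to the aryl ring, to N5 and to C4.

That settles the structures. Before I walk the path, I fix my terms. Unless something else is named, an energy here is an electronic energy at B3LYP-D3(BJ)/def2-SVP in the gas phase and a barrier is counted from the complex of the two partners. The charges are IAO charges and the bond orders are of Wiberg's kind, in the IAO basis.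

I go from the reactant end. My eyes stay on the atom pairs C6 and C4, N1 and C3. 1% into the stretch of the path in which the bonds change, the electronic energy at B3LYP-D3(BJ)/def2-SVP in the gas phase stands at 12.5 kcal/mol above the complex of the two partners; C6-C4 is 2.62 Å long (bond order 0.06), N1-C3 is 2.61 Å long (0.05).

How high is the barrier? The calculation gives a barrier that comes to 19.8 kcal/mol in electronic energy above the complex of the two partners at B3LYP-D3(BJ)/def2-SVP in the gas phase. Right beside it stands a barrier that comes to 21.2 kcal/mol in electronic energy above the complex of the two partners at ωB97M-V/def2-TZVP//B3LYP-D3(BJ)/def2-SVP in the gas phase.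

Where does the transition state lie? 32% of the stretch of the path in which the bonds change lies before the transition state.

How far have the forming bonds come there? The two forming bonds have made 27% of their change in bond order at the transition state, on average: by that measure (under 40% early, over 60% late) it is early; where it lies on the way, in per cent of the stretch, is another measure.

Along the path the bonds change in one stage.

I check the same two atom pairs once more, C6 and C4, N1 and C3. 50% into the stretch of the path in which the bonds change, the electronic energy at B3LYP-D3(BJ)/def2-SVP in the gas phase stands at 14.6 kcal/mol above the complex of the two partners; C6-C4 is 2.00 Å long (bond order 0.57), N1-C3 is 2.14 Å long (0.47). The point at 50% of that stretch is not the path's end: its energy stands 52.9 kcal/mol above the minimum at the product end of the path. The calculation finds a reaction energy that comes to -38.3 kcal/mol in electronic energy between the minima at the two ends of the path at B3LYP-D3(BJ)/def2-SVP in the gas phase.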